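The step as drawn: `C1CC([C:8]2([C:9](=[O:7])[N-:4][Cl:1])CC2)C1>>C1CC([C:8]2([N:4]=[C:9]=[O:7])CC2)C1.[Cl-:1]`. C9 is a carbonyl carbon: it is double-bonded to O7 and joined to N4 on one side and to C8 on the other. N4 carries the formal negative charge and also the chlorine atom Cl1. The carbon next to the carbonyl group belongs to a three-membered ring and bears a four-membered ring as well.

Reading across the arrow, C8-N4 forms, C8-C9 breaks and N4-Cl1 breaks, and C9-N4 rises to a double bond. N4 now stands between C8 and C9, Cl1 leaves as a chloride ion, and both rings stay as they were. As drawn, from left to right, this step is a Hofmann rearrangement of an N-haloamide anion to an isocyanate and a halide ion.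

How high does the saddle point of this step stand above the reactant? What follows is electronic energy at ωB97M-V/def2-TZVP on geometries from B3LYP-D3(BJ)/ma-def2-SVP (with p functions on hydrogen) in a conductor-like polarizable continuum model of water, with each barrier counted from the reactant at its lowest located minimum, wherever nothing else is named; the geometries were optimised in that medium too. The climb comes out as a barrier that comes to 21.4 kcal/mol above the reactant at its lowest located minimum, in electronic energy at ωB97M-V/def2-TZVP//B3LYP-D3(BJ)/ma-def2-SVP (with p functions on hydrogen) in a conductor-like polarizable continuum model of water.

From where is this height counted? The reactant at its lowest located minimum is one starting point. The minimum at the reactant end of the path is a starting point of its own. Here the step has a barrier that comes to 19.3 kcal/mol above the minimum at the reactant end of the path, in electronic energy at ωB97M-V/def2-TZVP//B3LYP-D3(BJ)/ma-def2-SVP (with p functions on hydrogen) in a conductor-like polarizable continuum model of water.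

What becomes of the height when the structures stay and only the energy method is exchanged? One set of structures, the saddle point and the minima on both sides as optimised at B3LYP-D3(BJ)/ma-def2-SVP (with p functions on hydrogen), gives a barrier in electronic energy above the reactant at its lowest located minimum in a conductor-like polarizable continuum model of water of 13.3 kcal/mol at B3LYP-D3(BJ)/ma-def2-SVP (with p functions on hydrogen), 15.5 kcal/mol at B3LYP-D3(BJ)/def2-TZVP, 20.0 kcal/mol at ωB97X-D/def2-TZVP and 21.4 kcal/mol at ωB97M-V/def2-TZVP.

Where does the step lead? The path ends at a reaction energy of -40.0 kcal/mol between the minima at the two ends of the path, in electronic energy at ωB97M-V/def2-TZVP//B3LYP-D3(BJ)/ma-def2-SVP (with p functions on hydrogen) in a conductor-like polarizable continuum model of water. The same two ends carry a reaction energy of -47.8 kcal/mol between the minima at the two ends of the path, in electronic energy at B3LYP-D3(BJ)/ma-def2-SVP (with p functions on hydrogen) in a conductor-like polarizable continuum model of water.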